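Notes for later: `N[C:1](O)=[O:10].C=[C:7]=[C:2](C)C>>C=[C:7]1[C:1](N)(O)[O:10][C:2]1(C)C` is the first reaction, `O[C:12](=[O:8])[CH3:13].C[C:4](C)=[C:9]=N>>[H]/N=[CH:9]\[C:4](C)(C)[O:8][C:12](O)=[CH2:13]` the second. How close do the barriers of the four-ring closure of carbamic acid onto the dimethyl allene and of the hydrogen-moving addition of acetic acid to the dimethyl ketenimine lie to each other, in electronic energy and in free energy?

Start with the first reaction and its two molecules. The acid partner `N[C:1](O)=[O:10]` is carbamic acid: one carbon, C1, carrying an amino group, a hydroxyl group and a double bond to the carbonyl oxygen O10. The other partner `C=[C:7]=[C:2](C)C` is an allene: a methylene end double-bonded to the central carbon C7, which is double-bonded in turn to C2, and C2 carries two methyl groups. Neither molecule has a ring, and neither has a formal charge. Two bonds form: C7-C1 joins the central allene carbon to the carbonyl carbon, and C2-O10 joins the carbon with the methyl groups to the carbonyl oxygen. In the same step C2-C7 drops to a single bond and C1-O10 drops to a single bond. At the transition state the reacting atoms C7, C1, O10 and C2 form a ring of four atoms. Go round the product `C=[C:7]1[C:1](N)(O)[O:10][C:2]1(C)C`: C1 to O10, O10 to C2, C2 to C7, C7 back to C1, a ring of four atoms, three carbons and one oxygen. C1 now carries four single bonds, to the amino nitrogen, the hydroxyl oxygen, O10 and C7, and the carbonyl group is gone. C2 carries its two methyl groups beside O10 and C7. C7 keeps its double bond to the methylene end, which stands outside the ring. Every bond to hydrogen comes through unchanged: two on nitrogen, one on the hydroxyl oxygen, two on the methylene end and six on the methyl groups.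

Now the second reaction. It opens with `O[C:12](=[O:8])[CH3:13]`, acetic acid, whose carboxyl carbon C12 carries a hydroxyl group, the carbonyl oxygen O8 and the methyl carbon C13; one of the hydrogens on C13 is named H13. Its partner `C[C:4](C)=[C:9]=N` is a ketenimine: C4, with two methyl groups, is double-bonded to C9, and C9 is double-bonded to a nitrogen that carries one hydrogen. Acetic acid has four bonds to hydrogen, three on C13 and one on the hydroxyl oxygen; the ketenimine has seven, six on the methyl groups and one on nitrogen. Two bonds form here too: H13-C9 puts a hydrogen on the central carbon of the ketenimine, and O8-C4 ties the carbonyl oxygen of the acid to the carbon with the methyl groups. One bond breaks, C13-H13, which takes that hydrogen off the methyl carbon. Three further bonds change in the same step: C13-C12 rises to a double bond, C12-O8 drops to a single bond and C4-C9 drops to a single bond. The reacting atoms H13, C13, C12, O8, C4 and C9 form a ring of six atoms at the transition state. The product `[H]/N=[CH:9]\[C:4](C)(C)[O:8][C:12](O)=[CH2:13]` is an open chain. Reading along it: a nitrogen with its hydrogen, double-bonded to C9; C9 with the former H13 on it; C4 with its two methyl groups; O8; then C12, carrying the hydroxyl group and a double bond to the methylene end C13. New at the end are a carbon-carbon double bond in the former acid, an oxygen bridge between the two former molecules, and a hydrogen on C9.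

Side by side, the drawings share several features. Each has an acid with a hydroxyl group and a carbonyl group on one carbon, and each has a partner with two cumulated double bonds and two methyl groups at one end of them. In each, the carbonyl oxygen ends up bonded to the carbon with the two methyl groups. They part at the other new bond. In the first reaction the central carbon of the allene bonds to the carbonyl carbon of the acid; in the second reaction the central carbon of the ketenimine takes a hydrogen from the methyl group of the acid. The first product is a ring, the second an open chain. The nitrogen stands in different places too: on the acid in the first reaction, on the cumulated chain in the second. The acid of the first reaction has one carbon, the acid of the second two.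

Across the two drawings, one or more of the bonds that form or break in the second reaction end at a hydrogen atom, in the first reaction none does; both start from two molecules and end as one; the two are paired because their electronic barriers lie within 5.0 kcal/mol, their heavy atoms within three, they share no molecule and are not of one class. Each barrier is counted from the separated molecules; all stand at ωB97M-V/def2-TZVP on geometries from B3LYP-D3(BJ)/def2-SVP in the gas phase. A frequency calculation at B3LYP-D3(BJ)/def2-SVP gives the zero-point and thermal terms; the temperature is 298.15 K. For the first reaction, in kcal/mol: 57.1 in electronic energy, 57.0 with zero-point energy, 56.0 as an enthalpy, 70.2 as a free energy (harmonic, 1 atm), 68.4 as a free energy (low modes after Grimme, 1 M). The barrier of the second reaction, kind by kind, in kcal/mol: 57.5 (electronic energy), 56.2 (with zero-point energy), 55.4 (enthalpy), 69.2 (free energy, harmonic, 1 atm), 67.6 (free energy, low modes after Grimme, 1 M).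

Each drawing has two molecules on its left side and one on its right. At 298.15 K a move of the standard state from 1 atm to 1 M takes 1.9 kcal/mol (RT ln 24.46) off both free-energy barriers: two molecules become one saddle point in each reaction. Apart from the standard state, the last step moves the first reaction's barrier by +0.1 and the second's by +0.3 kcal/mol: the low modes' treatment after Grimme.

In electronic energy and in free energy (low modes after Grimme, 1 M) alike the two barriers lie within 1.0 kcal/mol of each other. Step by step, the first reaction's barrier less the second's changes by +1.2 with zero-point energy, by -0.2 on the way to enthalpy, by +0.4 on the way to free energy and by -0.2 kcal/mol in the last step: together +1.2 kcal/mol, from -0.4 kcal/mol in electronic energy to +0.8 kcal/mol in free energy (low modes after Grimme, 1 M); a plus raises the first reaction's barrier against the second's. The largest of the four parts is that of zero-point energy; among pairs of this kind (a hydrogen at the changing bonds in one reaction alone; both from two molecules to one) drawn as this one is, computed alike, in which one step leads at all, it is that step in 57 of every 100. Zero-point energy shifts the second reaction's barrier by -1.3 and the first reaction's by -0.1 kcal/mol; 1.2 kcal/mol lies between the two steps, and the lower one is the second reaction's.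

C13-H13, the bond that breaks in the second reaction as drawn, stands on the methyl carbon of acetic acid, right beside the carboxyl carbon C12. In the calculation, above 2,500 cm-1 the first reaction has eleven modes in the two separate molecules and eleven at the saddle point, the second eleven and ten; in both the first count equals the number of bonds to hydrogen atoms; in the second reaction one bond to hydrogen breaks, C13-H13, and one such mode is missing at the saddle point; in the first reaction none breaks and none is missing. Sorting the bonds to hydrogen from everything else, the modes above 2,500 cm-1 move the first reaction's barrier by -0.6 and the second's by -4.1 kcal/mol: the second reaction's part is the lower by 3.5 kcal/mol; all other modes together move the first's by +0.5 and the second's by +2.8 kcal/mol. With carbamic acid on the allene and acetic acid on the ketenimine, as in 67 of 100 pairs of this kind, the reaction with a hydrogen among the atoms whose bonds form or break has the lower zero-point step; this share is counted over all pairs of the kind, and asks only which zero-point step is the lower. The modes above 2,500 cm-1 are the stretches of the bonds to hydrogen; in the second reaction the hydrogen whose bond breaks has no such stretch at the saddle point, and that stretch's zero-point energy comes off the barrier; all other modes together take back 2.3 kcal/mol of the 3.5 kcal/mol that the modes above 2,500 cm-1 put between the two zero-point steps.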